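In `N#Cc1cccc([C@H]2C[C@H:9]3[CH:1]=[CH:4][C@@H:2]2[C:7](=O)[O:6]3)c1>>O=[C:7]=[O:6].N#Cc1cccc([C@H]2C[CH:9]=[CH:1][CH:4]=[CH:2]2)c1` the bonds that have to break are C2-C7 and C9-O6, and no new bond forms between atoms that were apart. The step drawn here, read from left to right, is a retro-Diels-Alder loss of carbon dioxide from the bicyclic adduct of a 2-pyrone and an alkene. The starting material `N#Cc1cccc([C@H]2C[C@H:9]3[CH:1]=[CH:4][C@@H:2]2[C:7](=O)[O:6]3)c1` is a bicyclic frame with C2 and C9 as its two bridgehead carbons. Three bridges of two atoms each run between them. One is the alkene pair, with C4 attached to C2 and C1 attached to C9. One is the lactone, with the carbonyl carbon C7 on C2 and the ring oxygen O6 on C9. The third is a saturated pair of carbons: a methylene group on C9 and, on C2, a carbon that carries one hydrogen and the aryl group. That aryl group is a benzene ring with a cyano group meta to the point of attachment. The one substituent of the frame therefore stands on the carbon next to C2, while C9 has a plain methylene neighbour. C2 and C9 each carry one hydrogen, and so do C1 and C4.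

Now read the drawing across the arrow. The lactone bridge leaves as `O=[C:7]=[O:6]`. C7 keeps its carbonyl oxygen, and O6-C7 rises to a double bond, giving a carbon with two double bonds to oxygen. What stays behind is the six-membered carbon ring `N#Cc1cccc([C@@H]2[CH:2]=[CH:4][CH:1]=[CH:9]C2)c1`, a cyclohexadiene. In this ring C2-C4 rises to a double bond, C1-C9 rises to a double bond, and C1-C4 drops to a single bond. The four labelled carbons C9, C1, C4 and C2 now make one unbroken diene, with C2 bonded to the aryl-bearing carbon and C9 bonded to the methylene group. The aryl-bearing carbon stays saturated, right beside one end of that diene, and the cyano group is drawn alike on both sides of the arrow.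

A bond's progress is the share made of its change in Wiberg bond order from end to end of the path; the energies, electronic, in the gas phase, at B3LYP-D3(BJ)/def2-SVP, count from the minimum at the reactant end of the path. 31.6 kcal/mol is the barrier, -8.0 kcal/mol the reaction energy. At the saddle point C2-C7 measures 1.78 Å (bond order 0.60) and C9-O6 measures 2.20 Å (bond order 0.26). 54%: so far, on the mean, the two breaking bonds have come at the saddle point; over 246 steps of the class, computed alike, the median is 54%, and the middle eight tenths run from 53% to 55%: this step lies at that median. Halved at the median of their reaction energies, -9.5 kcal/mol, these steps show a median of 54% at the saddle points of the more downhill half and of 54% in the other half: within a point of each other: in this class the two halves do not part; this step is of the less downhill half. Its class beside two others computed alike, in the order of their median reaction energies; each gives that median and the median of how far the bonds have come at the saddle points: 30 steps of the kind a gas-phase four-centre addition of a single alcohol molecule across the two carbons of a ketene: -38.7 kcal/mol, 46%; this step's own class, 246 steps: -9.5 kcal/mol, 54%; 709 steps of the kind an electrocyclic ring opening of a cyclobutenone to a vinylketene: -1.0 kcal/mol, 59%. Of every 100 steps of this step's class 0 have the bond in C2-C7's place further along at the saddle point, 100 the one in C9-O6's place, and in 0 the two are level or no call can be made; in this step C9-O6 is the further along. Within one point of the median of this step's class: there lie eight of ten or more of its steps, and so much a next step of the class has to allow for.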